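In `COC(=O)c1ccc([C@@H:4]2[CH:5]=[CH:6][S:1]2)cc1>>COC(=O)c1ccc(/[CH:4]=[CH:5]/[CH:6]=[S:1])cc1`, S1-C4 has to break. The drawing asks for further changes in the same step: S1-C6 rises to a double bond, C5-C4 rises to a double bond, and C6-C5 drops to a single bond. The reactant holds a four-membered ring with one sulfur atom in it. Opening that ring leaves an open chain with a sulfur atom at its end, doubly bonded to carbon.

A sister reaction starts from `Fc1ccc([C@H:4]2[CH:5]=[CH:6][S:1]2)cc1` and runs through the same bond changes. The one difference lies in the group on C4: 4-(methoxycarbonyl)phenyl in the reaction drawn above, 4-fluorophenyl in the other member. C4 is an atom that gives up a bond, the one to S1, and each group is attached to it through a carbon of a benzene ring. The ester group or the fluorine atom stands at the para position of that benzene ring, outside the set of atoms whose bonds change. What does this exchange do to the barrier of the ring opening? Does the breaking bond reach a different length at the saddle point? Does the step end at a different energy?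

What follows is electronic energy at ωB97M-V/def2-TZVP on geometries from B3LYP-D3(BJ)/def2-SVP in the gas phase, with each barrier counted from the reactant at its lowest located minimum, wherever nothing else is named. In the calculation, from the 4-fluorophenyl member to the 4-(methoxycarbonyl)phenyl member the barrier in electronic energy above the reactant at its lowest located minimum at ωB97M-V/def2-TZVP//B3LYP-D3(BJ)/def2-SVP in the gas phase goes up by 1.3 kcal/mol, from 21.6 kcal/mol to 22.9 kcal/mol.

Next comes the saddle point of each member. Bond orders are Wiberg bond orders in the IAO basis, at B3LYP-D3(BJ)/def2-SVP. The transition state is central in both members. The bond to ask about at this point is S1-C4, which joins the sulfur atom to the carbon carrying the varied group. How long has it become in each member? In the optimised structures, S1-C4 at the transition state of the 4-fluorophenyl member, 2.49 Å, and that bond at the transition state of the 4-(methoxycarbonyl)phenyl member, 2.48 Å, are about the same.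

The other end of the step is the open chain. Where does each member arrive once the ring has opened? For the step as a whole, the reaction energy in electronic energy between the reactant and the product, each at its lowest located minimum at ωB97M-V/def2-TZVP//B3LYP-D3(BJ)/def2-SVP in the gas phase for the 4-fluorophenyl member, -7.1 kcal/mol, and that for the 4-(methoxycarbonyl)phenyl member, -6.6 kcal/mol, are about the same. Last comes the barrier from the level that supplied the geometries: the barrier in electronic energy above the reactant at its lowest located minimum at B3LYP-D3(BJ)/def2-SVP in the gas phase for the 4-(methoxycarbonyl)phenyl member, 15.2 kcal/mol, is higher than that for the 4-fluorophenyl member, 14.0 kcal/mol.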